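The forecaster could see the drawn structures and the bonds that change, and nothing of the calculation's numbers. The step in front of it was this one: `[CH3:3][C:2](c1ccc(cc1)C(Nc1cc2CCCCCc2cc1OC)=O)([O:7][C:5](C)=[O:9])C>>c1([C:2](=[CH2:3])C)ccc(C(=O)Nc2cc3CCCCCc3cc2OC)cc1.[OH:9][C:5](C)=[O:7]`. As drawn, the step is a loss of acetic acid from an acetate.

A synthetic chemist reads the drawing quickly. In the reactant, C2 carries a methyl group, the methyl carbon C3, an aryl ring and the ester oxygen O7. O7 is joined to the acetyl carbon C5, which bears the carbonyl oxygen O9. The ring on C2 has an amide carbonyl para to it, and the far arene carries a methoxy group and a fused seven-membered ring. On the product side, O9-H3 forms, C2-O7 and C3-H3 break, C2-C3 rises to a double bond, O7-C5 rises to a double bond and C5-O9 drops to a single bond. Two products come out: the alkene on the aryl ring and acetic acid.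

The forecaster pictured a transition state like a tight ion pair, with a carbocation-like C2 facing an acetate-like unit. It reasoned that the aryl ring and the two methyl groups should stabilise the positive charge at C2. It expected that help to lower the barrier below that of simple tertiary esters. The forecaster judged that the amide carbonyl would offset only a small part of the benefit. It argued that charge separation would earn no reward in the gas phase, and that this would keep the barrier from dropping further.

For C2-O7, the forecaster expected a strong stretch beyond the normal length of the bond. It reasoned that a stabilised cationic centre should allow this, and that ring stabilisation should favour extensive heterolysis. For O9-H3, the forecaster thought that the acetate-like oxygen would be quite basic in such a structure. It reasoned that the neighbouring cationic centre should activate C3-H3. The forecaster concluded that O9-H3 should be substantially developed at the transition state, and that it should stay longer than a finished bond.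

Now for what the calculation has. The neural network potential OrbMol v2 provided the coordinates and energies. The potential imitates ωB97M-V in def2-TZVPD. A small network taught on like steps at the potential's target DFT level corrected the electronic energies. Barriers count from the minimum on the reactant side, in gas-phase electronic energy.

The calculation returns a 44.8 kcal/mol barrier. The blind forecast of 36.0 kcal/mol for the barrier proved 8.8 kcal/mol too low. The energy account of the step shows an 8.9 kcal/mol reaction energy between the two end minima, with the products still together as one complex. The path started from one initial conformer.

That leaves the geometry of the saddle point. Bond orders are Wiberg's, computed with GFN2-xTB.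

Take the ester bond on C2. The reactant shows C2-O7 of length 1.46 Å in the path's first minimum, and the saddle point shows C2-O7 of length 2.15 Å at the saddle point. The forecast of 2.40 Å for C2-O7 was 0.25 Å too long. The bond orders around that carbon give C2-O7 with a bond order of 0.22, beside C2-C3 with a bond order of 1.33.

The hydrogen on C3 comes next. The reactant shows C3-H3 at 1.09 Å at the path's reactant end, and the saddle point shows C3-H3 at 1.26 Å in the transition state. The matching bond order gives C3-H3 with a bond order of 0.53.

In the acetate unit, the saddle point has C5-O9 with a bond order of 1.41 and O7-C5 with a bond order of 1.50.

That leaves O9-H3. The product shows O9-H3 measuring 0.97 Å at the product end of the path. The saddle point shows O9-H3 with a bond order of 0.29 in the transition state, with O9-H3 at 1.39 Å at the saddle point. The forecast of 1.33 Å for O9-H3 ended up 0.06 Å too short. The electronic energies hold no zero-point energy, and a hydrogen moves in this step.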